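`Clc1ccccc1[C:8]1=[CH:9][CH2:7][C:6](=[O:1])[CH2:3]1`

Two bonds have to break, C7-C6 and C3-C6, and that is what any claim about this step must be tested against. The starting ketone `Clc1ccccc1[C:8]1=[CH:9][CH2:7][C:6](=[O:1])[CH2:3]1` is a five-membered ring in which the carbonyl carbon C6 is held between the methylene carbons C7 and C3. When both links are cut, C6 leaves with O1 as `[C-]#[O+]`, and the four remaining ring carbons are left as the open chain `Clc1ccccc1[C:8]([CH:9]=[CH2:7])=[CH2:3]`. As drawn, C7-C9 rises to a double bond, C8-C3 rises to a double bond and C6-O1 rises to a triple bond. C9-C8 drops to a single bond. The chlorophenyl group stays on C8 on both sides of the arrow and takes no part in the list of changing bonds.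

What has to be known before any height is quoted? The convention, and here it is: what follows is electronic energy at B3LYP-D3(BJ)/def2-SVP in the gas phase wherever nothing else is named, with each barrier counted from the reactant at its lowest located minimum. The saddle point and the minima on both sides were optimised at that level, and every other level named below is a single point on those same geometries.

How high is the saddle point at the geometry's own level? The optimised structures yield a barrier of 53.8 kcal/mol in electronic energy above the reactant at its lowest located minimum at B3LYP-D3(BJ)/def2-SVP in the gas phase. Where do the separated products lie? The same treatment has a reaction energy in electronic energy between the separate, relaxed molecules of the two sides at B3LYP-D3(BJ)/def2-SVP in the gas phase that comes to 30.6 kcal/mol.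

A sceptic then asks what one number at one level is worth. What does another functional with another basis set say of this same saddle point? The single points bring a barrier of 54.9 kcal/mol in electronic energy above the reactant at its lowest located minimum at M06-2X/6-31G(d)//B3LYP-D3(BJ)/def2-SVP in the gas phase. For the two sides they bring a reaction energy in electronic energy between the separate, relaxed molecules of the two sides at M06-2X/6-31G(d)//B3LYP-D3(BJ)/def2-SVP in the gas phase that comes to 29.3 kcal/mol.

Next, what happens when the basis set of the geometry is kept? Here the result is a barrier of 60.9 kcal/mol in electronic energy above the reactant at its lowest located minimum at PBE0-D3(BJ)/def2-SVP//B3LYP-D3(BJ)/def2-SVP in the gas phase. As for the shift, in electronic energy in the gas phase, the change from B3LYP-D3(BJ)/def2-SVP to PBE0-D3(BJ)/def2-SVP//B3LYP-D3(BJ)/def2-SVP raises the barrier, counted from the reactant at its lowest located minimum, by 7.1 kcal/mol. The products come with a reaction energy in electronic energy between the separate, relaxed molecules of the two sides at PBE0-D3(BJ)/def2-SVP//B3LYP-D3(BJ)/def2-SVP in the gas phase that comes to 41.2 kcal/mol.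

And with the triple-zeta basis set? The calculation finds a barrier of 57.2 kcal/mol in electronic energy above the reactant at its lowest located minimum at PBE0-D3(BJ)/def2-TZVP//B3LYP-D3(BJ)/def2-SVP in the gas phase, and for the products a reaction energy in electronic energy between the separate, relaxed molecules of the two sides at PBE0-D3(BJ)/def2-TZVP//B3LYP-D3(BJ)/def2-SVP in the gas phase that comes to 35.6 kcal/mol. Against the geometry's own level, in electronic energy in the gas phase, the change from B3LYP-D3(BJ)/def2-SVP to PBE0-D3(BJ)/def2-TZVP//B3LYP-D3(BJ)/def2-SVP raises the barrier, counted from the reactant at its lowest located minimum, by 3.3 kcal/mol. Outside that comparison, ωB97M-V/def2-TZVP, which benchmarks usually find more accurate, gives this step a reaction energy of +25.1 kcal/mol on the same geometries. ωB97M-V/def2-TZVP also gives this step a barrier of 55.9 kcal/mol, though there it is not clearly the better level.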